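Let us start with what is drawn. On one side stands `Clc1ccc([CH:3]=[N+:8]=[N-:4])cc1`: the carbon C3 carries one hydrogen and a para-chlorophenyl ring, and it is joined to the central nitrogen N8, which bears the formal positive charge, with the terminal N4 bearing the negative one. On the other side stands `C1[CH:6]=[CH:7]1`, a ring of three carbons whose double bond is C6-C7. To fix the names, partner A is `[N-:4]=[N+:8]=[CH:3]c1ccc(Cl)cc1`, which bears C3, N4 and N8, and partner B is `[CH:7]1=[CH:6]C1`, which bears C6 and C7. In the product, C3-C6 forms and N4-C7 forms, so a new five-membered ring is fused onto the three-membered one. At the transition state the reacting atoms make a ring of five.

What would one expect from the structures alone? The forecaster reasoned that the carbon end of partner A would carry the main share of the high-lying occupied orbital, and that donation from there into the empty orbital of partner B would be the chief interaction. It reasoned that conjugation with the aryl ring should make C3 the better prepared end, so the carbon-carbon bond was expected to be further along. The forecaster thought that N4 would trail because partner A should have to bend at N8 to let N4 reach C7. The nitrogen-carbon contact was therefore expected to be clearly the longer one at the saddle point. For the barrier, the forecaster argued that the three-membered alkene would react more easily than an ordinary alkene, while the aryl conjugation was expected to cost something.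

Now the geometry. The optimised saddle point has 2.29 Å for C3-C6 and 2.35 Å for N4-C7 at the transition state. On the carbon-carbon distance, the forecast of 2.22 Å for C3-C6 came out 0.07 Å too short, which counts as a hit. The forecast of 2.52 Å for N4-C7 came out 0.17 Å too long.

How far has each bond come? A word on definitions: by bond order is meant the Wiberg bond order in the IAO basis, by charge the IAO charge, at B3LYP-D3(BJ)/def2-SVP. We find that the bond order of C3-C6 at the transition state, 0.27, and that of N4-C7, 0.24, are about the same. The blind forecast that C3-C6 would be further along than N4-C7 at the transition state stays open: the calculation does not settle it. Along the way from reactants to product, the saddle point is early, and the two forming bonds have made 25% of their change in bond order on average at the transition state.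

What does it cost to bring each partner into shape? For every energy, what follows is electronic energy at ωB97M-V/def2-TZVP on geometries from B3LYP-D3(BJ)/def2-SVP in the gas phase wherever nothing else is named, with each barrier counted from the separated molecules. Here the electronic distortion energy of partner A at B3LYP-D3(BJ)/def2-SVP in the gas phase, 13.7 kcal/mol, is larger than that of partner B, 5.5 kcal/mol. Against that cost stands an electronic interaction energy of -12.8 kcal/mol between the two distorted partners at the transition state at B3LYP-D3(BJ)/def2-SVP in the gas phase.

How high is the climb, then? In the calculation we get a barrier of 9.5 kcal/mol in electronic energy above the separated molecules at ωB97M-V/def2-TZVP//B3LYP-D3(BJ)/def2-SVP in the gas phase. Regarding that height, the blind forecast of 8.0 kcal/mol for the barrier in electronic energy above the separated molecules at ωB97M-V/def2-TZVP//B3LYP-D3(BJ)/def2-SVP in the gas phase came out 1.5 kcal/mol too low, which counts as a hit. The step ends with a reaction energy in electronic energy between the separate, relaxed molecules of the two sides at ωB97M-V/def2-TZVP//B3LYP-D3(BJ)/def2-SVP in the gas phase that comes to -62.6 kcal/mol.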